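`CCCC[c:1]1[n:3][n:9][n:4](C)[n:5]1>>CCCC[C:1]#[N+:5][N-:4]C.[N:3]#[N:9]`

`C[Si](C)(C)CC[c:1]1[n:3][n:9][n:4](C)[n:5]1>>C[Si](C)(C)CC[C:1]#[N+:5][N-:4]C.[N:9]#[N:3]`

The pair shown is made of two reactions of a single class: from left to right as drawn, a loss of dinitrogen from a 2-substituted tetrazole to a nitrile imine each time.

The propyl member and the (trimethylsilyl)methyl member share the same core on the left-hand side: one molecule, a five-membered tetrazole ring of C1, N3, N9, N4 and N5, with a methyl group on N4 and a methylene carbon on C1. The atom labels and the bond changes are the same in both. The right-hand side is two molecules each time: dinitrogen, made of N3 and N9, and an open chain in which C1 is joined to N5 and N5 to N4, with a positive charge on N5 and a negative charge on N4. No pair of atoms is newly joined. Two ring bonds are gone, C1-N3 and N4-N9. Two other ring bonds, C1-N5 and N3-N9, are drawn as triple bonds on the right-hand side. The one group that is changed hangs on the methylene carbon: a propyl group in the propyl member, a (trimethylsilyl)methyl group in the (trimethylsilyl)methyl member. On both sides of each reaction, that methylene carbon stands between the group and C1. The group sits on no atom whose bonds change, and next to none.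

Reactants and products keep their gas-phase structures, and the solvent model is applied to these in a single-point calculation; two reaction energies within 1.0 kcal/mol of each other are too close to call; otherwise the more negative one is named as the lower; a reaction energy is, for both members, the difference between the separate, relaxed molecules of the two sides, left-hand side subtracted from right-hand side; what is compared throughout is the electronic reaction energy at B3LYP-D3(BJ)/def2-SVP.

For the reaction energy in the gas phase the calculation returns 27.4 kcal/mol for the propyl member and 29.5 kcal/mol for the (trimethylsilyl)methyl member, so that the propyl member lies 2.1 kcal/mol lower.

The propyl member has a reaction energy of 28.8 kcal/mol in a conductor-like polarizable continuum model of toluene, the (trimethylsilyl)methyl member one of 30.5 kcal/mol; the two differ by 1.7 kcal/mol, with the propyl member the lower.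

Run the (trimethylsilyl)methyl member's reaction forwards and the propyl member's backwards, on paper: the energy of that exchange is the (trimethylsilyl)methyl member's reaction energy less the propyl member's.

Putting the conductor-like model of toluene in place of the gas phase shifts the propyl member's reaction energy by +1.4 kcal/mol and the (trimethylsilyl)methyl member's by +1.0 kcal/mol: the difference goes from +2.1 kcal/mol to +1.7 kcal/mol, a change of 0.4 kcal/mol.

In this class, where 46 pairs of 46 reactions are counted, by size, reaction energies shift by 1.3 kcal/mol in the median and differences change by 0.3 kcal/mol; eight in ten differences change by no more than 0.8 kcal/mol; a lower member can be named in the gas phase in 29 pairs: in the conductor-like model of toluene the same member is lower in 25, the other in none, and the call is too close in 4; this pair is part of that count.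

For a pair of the class that was not counted, carry the difference in the gas phase over unchanged; eight times out of ten the difference in the conductor-like model of toluene lies within 0.8 kcal/mol of that; of the 29 ranked pairs the ranking survives in 25; the 0.3 kcal/mol of a difference compares with 1.3 kcal/mol for a reaction energy on its own: at least double; what is measured is the change of medium, not the error of the continuum model.

This pair: a change of 0.4 kcal/mol in the difference, within the 0.8 kcal/mol that covers eight pairs in ten; in the gas phase as in the conductor-like model of toluene, the lower reaction energy belongs to the propyl member.

How often such an estimate holds was counted on some computed cases of the class; for further cases it may hold less often.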